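What could the forecaster see, and what could it not? It could see the drawn step, `c1ccc(Oc2cn[c:8]([N:3]=[N+:2]=[N-:1])[n:6]c2)cc1>>c1ccc(Oc2cn[c:8]3[n:3][n:2][n:1][n:6]3c2)cc1`, together with the bonds that change, the level, the medium and the question being asked. It could see no number of the calculation. The step drawn here, read from left to right, is an azide-tetrazole ring closure.

What can anyone read off the drawing? The reactant has a six-membered ring with two ring nitrogens. The azide chain N3, N2, N1 hangs on C8, and N6 is one of the two ring nitrogens next to C8. The phenoxy group stands on the ring carbon opposite C8. The product has a five-membered ring fused to the six-membered one. N6-N1 forms, and nothing is drawn as breaking.

What should such a closure cost? The forecaster reasoned that with no bond breaking the cost would lie mainly in bending the azide chain toward N6 and, mistakenly, in rehybridising N6, which is sp2 in both reactant and product. It reasoned that an electron-poor pyrimidine would make N6 a weaker nucleophile toward N1 and would raise the barrier slightly. The phenoxy group was thought to be too remote from C8 to have more than a weak effect. From these costs the forecaster inferred a figure for the barrier, which it expected to be thermally accessible. And what should the top of the path look like? The forecaster pictured a strongly bent azide and an N6-N1 bond about midway in its formation. The forecaster concluded that the transition state should be central, neither reactant-like nor product-like.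

Each of these claims needs its own test. Does one saddle point link the two ends at all? The saddle point has a single imaginary frequency of 319i cm-1, and along the path the bonds change in one stage.

How high does it stand? Unless something else is named, an energy here is an electronic energy at ωB97M-V/def2-TZVP on geometries from B3LYP-D3(BJ)/def2-SVP in the gas phase, and a barrier is counted from the minimum at the reactant end of the path. For this closure the calculation arrives at a barrier of 24.3 kcal/mol in electronic energy above the minimum at the reactant end of the path at ωB97M-V/def2-TZVP//B3LYP-D3(BJ)/def2-SVP in the gas phase. The blind forecast of 21.0 kcal/mol for the barrier in electronic energy above the minimum at the reactant end of the path at ωB97M-V/def2-TZVP//B3LYP-D3(BJ)/def2-SVP in the gas phase lies 3.3 kcal/mol under the calculated value.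

What separates the two ends of the path in energy? The closure carries a 0.9 kcal/mol reaction energy in electronic energy between the minima at the two ends of the path at ωB97M-V/def2-TZVP//B3LYP-D3(BJ)/def2-SVP in the gas phase.

How far apart are the two atoms of the new bond at the top? The optimised structure has an N6-N1 distance of 1.93 Å at the transition state. The forecast of 2.00 Å for N6-N1 is 0.07 Å longer than the calculated value and counts as a hit. The finished ring has an N6-N1 distance of 1.34 Å at the product end of the path.

What does a distance leave open? The bonding and the electrons need measures of their own. By bond order is meant the Wiberg bond order in the IAO basis, by charge the IAO charge, at B3LYP-D3(BJ)/def2-SVP.

Take the charges on the two atoms of the new bond. The path starts with N6 with a charge of -0.32 e at the reactant end of the path and N1 with a charge of -0.13 e. The saddle point carries N6 with a charge of -0.19 e at the transition state and N1 with a charge of -0.06 e.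

Then the bonds of the azide end and of the new ring. The calculation has N6-N1 with a bond order of 0.48, C8-N3 with a bond order of 1.20 and N2-N1 with a bond order of 2.06. That leaves one question, the position of the saddle point along the path. N6-N1 has made 39% of its change in bond order. The blind forecast that the transition state would be central does not hold: the transition state is early.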